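In `C[Si](C)(C)C[c:3]1[n:1][s:4][c:6](=O)[o:9]1>>C[Si](C)(C)C[C:3]#[N+:1][S-:4].O=[C:6]=[O:9]`, the bonds that have to be broken are C3-O9 and S4-C6. The step drawn here, read from left to right, is a loss of carbon dioxide from a 1,3,4-oxathiazol-2-one to a nitrile sulfide.

The left side is one molecule, `C[Si](C)(C)C[c:3]1[n:1][s:4][c:6](=O)[o:9]1`, a five-membered ring that runs C3, N1, S4, C6, O9 and closes back on C3. C6 stands between S4 and O9 and bears an exocyclic oxygen as a carbonyl group. C3 stands between N1 and O9 and bears a methylene group, and that methylene is bonded to a silicon atom with three methyl groups: a trimethylsilylmethyl substituent. The right side has two separate molecules, and it holds no bond between atoms that are unbonded on the left. One is the nitrile sulfide `C[Si](C)(C)C[C:3]#[N+:1][S-:4]`, an open chain with the trimethylsilylmethyl substituent on C3, a triple bond between C3 and N1, and S4 as the terminal atom, bonded to N1 alone. N1 carries a formal positive charge and S4 a formal negative charge. The other is carbon dioxide, `O=[C:6]=[O:9]`, with C6 as its central carbon and the carbonyl oxygen of the ring as one of its two oxygens. O9 is the other, and C6-O9 rises to a double bond.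

All energies are electronic energies in the gas phase; the geometries come from B3LYP-D3(BJ)/def2-SVP and stay the same at both levels; each reaction energy is taken between the separate, relaxed molecules of the two sides. From B3LYP-D3(BJ)/def2-SVP to B3LYP-D3(BJ)/def2-TZVP this step's reaction energy goes from 14.3 kcal/mol to 11.6 kcal/mol; that is a shift of -2.7 kcal/mol. Over 261 counted steps of this class, the shift has its median at -2.9 kcal/mol; -3.2 kcal/mol to -2.2 kcal/mol holds eight of ten; this step, one of those counted, lies inside that span. With a further step of this class in hand, take 2.9 kcal/mol off its reaction energy at B3LYP-D3(BJ)/def2-SVP to estimate the one at B3LYP-D3(BJ)/def2-TZVP; 0.7 kcal/mol is the margin, that span's farthest reach from its median; such a margin covers the move from one level to the other and says nothing of the error left at the second. On this step: 14.3 kcal/mol less 2.9 kcal/mol gives 11.4 kcal/mol, against 11.6 kcal/mol at B3LYP-D3(BJ)/def2-TZVP; the two values lie 0.2 kcal/mol apart, inside the margin.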